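`Fc1cccc([C@H:1]([F:5])[CH2:3][SiH3:9])c1>>Fc1cccc([CH:1]=[CH2:3])c1.[F:5][SiH3:9]`

`c1ccc([C@H:1]([F:5])[CH2:3][SiH3:9])nc1>>[F:5][SiH3:9].c1ccc([CH:1]=[CH2:3])nc1`

The pair shown is made of two reactions of a single class: from left to right as drawn, a four-centre beta-elimination of a 2-substituted ethylsilane each time.

The single change between the two reactions is the ring on C1: the 3-fluorophenyl member carries a benzene ring with a fluorine meta to the point of attachment, and the 2-pyridyl member carries a pyridine ring whose nitrogen stands directly beside the ring carbon bonded to C1. On the left-hand side of each member stands one molecule, a two-carbon chain. Its C1 is a stereocentre bearing F5, a hydrogen and the ring, and its C3 is a methylene carbon bearing the silyl group with Si9. On the right-hand side stand two molecules: an alkene made of C1 and C3, and a fluorosilane made of Si9 and F5. In both members Si9-F5 forms and C3-C1 rises to a double bond, while Si9-C3 breaks and C1-F5 breaks. The changed group is bonded directly to C1 on each side, and C1 is an atom whose bonds change. Between C1 and the pyridine nitrogen lies one ring carbon; between C1 and the ring fluorine lie three ring carbons.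

Reactants and products keep the structures optimised at B3LYP-D3(BJ)/def2-SVP, where their harmonic frequencies are computed as well; neither the level nor the medium changes: each number is a reaction energy at B3LYP-D3(BJ)/def2-SVP in the gas phase; a difference of 1.0 kcal/mol or less is too close to call; above that, the lower reaction energy is the more negative or less positive one; right-hand side less left-hand side, taken between the separate, relaxed molecules of the two sides: that is either member's reaction energy; each free energy is that of ideal gases at 1 atm and 298.15 K; where one molecule becomes two, vibration is traded for the free motion of a further molecule, and the entropy so gained puts the reaction energy in free energy below the electronic one. In electronic energy the 3-fluorophenyl member shows a reaction energy of -9.7 kcal/mol, the 2-pyridyl member one of -7.3 kcal/mol: a difference of 2.4 kcal/mol, and the 3-fluorophenyl member lies lower. For the reaction energy in free energy the calculation returns -22.8 kcal/mol for the 3-fluorophenyl member and -20.8 kcal/mol for the 2-pyridyl member; the two differ by 2.0 kcal/mol, with the 3-fluorophenyl member the lower. The difference, the 2-pyridyl member's reaction energy less the 3-fluorophenyl member's, is itself a reaction energy: that of a formal exchange, the 2-pyridyl member's reaction run forwards and the 3-fluorophenyl member's run backwards. On going from electronic energy to free energy the reaction energy of the 3-fluorophenyl member shifts by -13.1 kcal/mol, the one of the 2-pyridyl member by -13.5 kcal/mol: the difference goes from +2.4 kcal/mol to +2.0 kcal/mol, a change of 0.4 kcal/mol. For 104 pairs from 88 reactions of the class, this change of the kind of energy shifts a reaction energy by 13.4 kcal/mol and the difference within a pair by 0.4 kcal/mol, median sizes; in eight pairs out of ten the difference changes by at most 0.7 kcal/mol; ranking is possible in electronic energy for 73 pairs: in free energy the ranking comes out the same in 70, opposite in none, too close to call in 3; this pair was itself counted. For a pair of the class that was not counted, the difference in electronic energy is kept as the estimate in free energy, with 0.7 kcal/mol either way covering eight cases out of ten; in 70 of the 73 ranked pairs the lower member stays the same; one reaction energy alone shifts by 13.4 kcal/mol in the median, at least double the 0.4 kcal/mol of a difference; whether the harmonic treatment is right in itself, these counts do not say. In this pair the difference changes by 0.4 kcal/mol, within the rule's 0.7 kcal/mol; the 3-fluorophenyl member stays the lower member, in electronic energy and in free energy.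

How often such an estimate holds was counted on some computed cases of the class; for further cases it may hold less often.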